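`O=[c:8]1[o:1][c:9](-c2cc(F)cc(F)c2)[n:4][s:3]1>>O=[C:8]=[O:1].Fc1cc(F)cc([C:9]#[N+:4][S-:3])c1`

`O=[c:8]1[o:1][c:9](-c2ccc(Cl)cc2)[n:4][s:3]1>>O=[C:8]=[O:1].Clc1ccc([C:9]#[N+:4][S-:3])cc1`

As drawn, from left to right, either reaction is a loss of carbon dioxide from a 1,3,4-oxathiazol-2-one to a nitrile sulfide.

Both reactions start from the same five-membered ring, whose atoms in sequence are O1, C8, S3, N4 and C9. C8 is a carbonyl carbon: it carries an exocyclic oxygen by a double bond and is bonded to O1 and S3 in the ring. C9 is bonded to O1, stands in a double bond to N4 and carries an aryl group outside the ring, and N4 is bonded to S3. In both the 3,5-difluorophenyl member and the 4-chlorophenyl member, the same two ring bonds break, C9-O1 and S3-C8, and no bond forms between atoms that were apart. C8-O1 rises to a double bond, and C9-N4 rises to a triple bond. The one group that is changed is the aryl group on C9, an atom that loses a bond in the reaction. In the 3,5-difluorophenyl member this phenyl ring bears fluorine at both positions meta to C9; in the 4-chlorophenyl member it bears chlorine at the position para to C9. These halogen atoms stand further off from the reacting atoms. One product, the same for both members, is carbon dioxide, made of C8, O1 and the carbonyl oxygen. The other product is the nitrile sulfide that keeps the aryl group on the chain C9, N4, S3, with a formal positive charge on N4 and a formal negative charge on S3.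

A gap is called only where it is larger than 1.0 kcal/mol; each structure is the one optimised at B3LYP-D3(BJ)/def2-SVP, whatever the level of its energy; the numbers compared are electronic energies in the gas phase; a barrier means, for both members, the height above the reactant at its lowest located minimum. The 3,5-difluorophenyl member comes to a barrier of 42.1 kcal/mol at M06-2X/def2-TZVP, the 4-chlorophenyl member to one of 40.9 kcal/mol; between the two lies a gap of 1.2 kcal/mol, the 4-chlorophenyl member being the lower. The 3,5-difluorophenyl member's barrier stands at 43.3 kcal/mol and the 4-chlorophenyl member's at 42.0 kcal/mol at ωB97M-V/def2-TZVP; the 4-chlorophenyl member's is the lower by 1.3 kcal/mol. Set against M06-2X/def2-TZVP, ωB97M-V/def2-TZVP moves the 3,5-difluorophenyl member's barrier by +1.2 kcal/mol and the 4-chlorophenyl member's by +1.1 kcal/mol; the 4-chlorophenyl member's barrier less the 3,5-difluorophenyl member's makes a gap of -1.2 kcal/mol before the change and of -1.3 kcal/mol after, a move of 0.1 kcal/mol. Taking the counted pairs of the class together, 189 pairs of 157 reactions, a single barrier moves by a median of 1.1 kcal/mol, the gap of a pair by a median of 0.1 kcal/mol, signs left aside; eight of ten gaps keep within 0.3 kcal/mol; among the 97 pairs with a called gap at M06-2X/def2-TZVP the order is the same at ωB97M-V/def2-TZVP for 96, the other way round for none and too close to call for 1; this pair is one of those counted. As for a further pair of this class, the estimate of the gap at ωB97M-V/def2-TZVP is the gap at M06-2X/def2-TZVP, to within 0.3 kcal/mol in eight cases of ten; against a gap's 0.1 kcal/mol, a barrier's own median move is 1.1 kcal/mol: twice as much or more; what is counted is how the change of level carries through a pair, not the error of either level. Here the gap moves by 0.1 kcal/mol and so lies within the 0.3 kcal/mol that eight of ten keep; the order of the two holds, with the 4-chlorophenyl member the lower at M06-2X/def2-TZVP as at ωB97M-V/def2-TZVP.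

How often such an estimate holds was counted on some computed cases of the class; for further cases it may hold less often.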